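Let us start with what the forecaster has on the board, and what stays hidden. It sees the drawn reaction, `COC[C:4]([CH2:6][CH2:7][CH:9]=[CH2:8])=[CH2:5]>>COC[C:4](=[CH2:6])[CH2:5][CH2:8][CH:9]=[CH2:7]`, the list of bonds that change, the boat shape of the ring of six reacting atoms, and the method. It sees no energy, no distance and no bond order.

We read the structures ourselves. The reactant `C=CCCC(=C)COC` carries two terminal alkene units joined by a chain of two methylene groups, C6 and C7. C4 bears the methoxymethyl group. C8-C5 forms between the two terminal alkene carbons. C7-C6 breaks between the two methylene carbons. C9-C7 rises to a double bond, and so does C6-C4. C8-C9 drops to a single bond, and C4-C5 drops to a single bond too. The product `C=CCCC(=C)COC` is written with the same connectivity as the reactant; only the labels have moved.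

Now the forecast. The forecaster reasoned that a rearrangement returning the same constitution is degenerate. It expected the transition state to sit at the symmetric midpoint, so the position should be central and the two partial bonds should be of equal length. The forecaster thought that the boat keeps the two three-carbon fragments somewhat apart, so the partial bonds should be stretched beyond those of the staggered alternative. For the barrier, the forecaster assumed a reference value for the boat path of the unsubstituted diene. It reasoned that the methoxymethyl group on C4 would slightly stabilise radical character developing there, and that the ether oxygen would be too remote to count. The guessed barrier should therefore lie a touch under that reference.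

We turn to the optimised saddle point, geometry to begin with. The closing bond appears as C8-C5 at 2.17 Å at the transition state, against C8-C5 at 1.55 Å at the product end of the path. The blind forecast of 2.12 Å for C8-C5 at the transition state was 0.05 Å too short, which counts as a hit. The opening bond starts as C7-C6 at 1.54 Å at the reactant end of the path, and at the top of the path we find C7-C6 at 2.17 Å at the transition state. For this second distance, the forecast of 2.12 Å for C7-C6 was 0.05 Å too short, which counts as a hit.

Next we ask how far the electrons have come. A word on terms: by bond order is meant the Wiberg bond order in the IAO basis, by charge the IAO charge, at B3LYP-D3(BJ)/def2-SVP. In the calculation, C8-C5 has made 44% of its change in bond order at the transition state, and C7-C6 has made 57% of its change in bond order. On average the two forming and breaking bonds stand at 50% of their change in bond order. The four bonds along the two fragments come out as C9-C7 with a bond order of 1.46, C8-C9 with a bond order of 1.46 and C6-C4 with a bond order of 1.43, with C4-C5 with a bond order of 1.43 beside them. Along the path the bonds change in one stage, and we note a synchronicity of 0.88 at the transition state. On where the saddle point lies, the blind forecast that the transition state would be central holds: this is a central transition state.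

That leaves the energies, and we fix the convention once: barriers are counted from the minimum at the reactant end of the path; unless something else is named they are given in electronic energy, in the gas phase, at ωB97M-V/def2-TZVP//B3LYP-D3(BJ)/def2-SVP. Between the two ends we have a reaction energy in electronic energy between the minima at the two ends of the path at ωB97M-V/def2-TZVP//B3LYP-D3(BJ)/def2-SVP in the gas phase that comes to 1.2 kcal/mol. The climb through the boat is a 44.2 kcal/mol barrier in electronic energy above the minimum at the reactant end of the path at ωB97M-V/def2-TZVP//B3LYP-D3(BJ)/def2-SVP in the gas phase. The blind forecast of 42.0 kcal/mol for the barrier in electronic energy above the minimum at the reactant end of the path at ωB97M-V/def2-TZVP//B3LYP-D3(BJ)/def2-SVP in the gas phase was 2.2 kcal/mol too low.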